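What the forecaster had in this case was a drawing and a question. It saw the structures, the bonds that change, the level, the medium and what was asked; it saw no energy, no distance and no bond order from the calculation. The reaction it was shown is `CC(C)(C)[S:3][O:1][CH2:2][C:8]#[C:9]C1CC1>>CC(C)(C)[S@:3](=[O:1])[C:9](C1CC1)=[C:8]=[CH2:2]`. The step drawn here, read from left to right, is a [2,3]-sigmatropic rearrangement of a propargylic sulfenate to an allenyl sulfoxide.

Read from the left, the reactant `CC(C)(C)[S:3][O:1][CH2:2][C:8]#[C:9]C1CC1` is a chain: a tert-butyl group on S3, then O1, then the methylene carbon C2, then the alkyne carbons C8 and C9, with a cyclopropyl ring on C9. On the right, `[CH2:2]=[C:8]=[C:9](C1CC1)[S@@:3](=[O:1])C(C)(C)C` has S3 bonded to the tert-butyl group, doubly bonded to O1 and singly bonded to C9, while C9, C8 and C2 make up an allene. C9-S3 forms and C2-O1 breaks. The drawing also shows that C8-C2 rises to a double bond, that the triple bond C9-C8 drops to a double bond and that O1-S3 gains double-bond character. The atoms S3, O1, C2, C8 and C9 form a ring of five atoms at the transition state.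

What can be said from these structures alone? The forecaster reasoned that sulfur was a soft and polarizable nucleophile ready to attack the alkyne end. It reasoned that the oxygen-sulfur bond would turn into a strong sulfur-oxygen double bond and that the step should be strongly exothermic. The tert-butyl group was thought to sit outside the ring and should not raise the barrier much. The forecaster judged that the cyclopropyl group on C9 would lower the barrier slightly as a mild donor. The forecaster concluded that the rearrangement would proceed readily near room temperature and would have an electronic barrier to suit. The forecaster inferred that a step this downhill should have an early transition state. It expected C2-O1 to be only modestly stretched from a normal single bond. It expected C9-S3 to stay long and only partly formed at that point.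

Energies come next; unless the sentence names something else, read every energy as electronic energy at ωB97M-V/def2-TZVP on geometries from B3LYP-D3(BJ)/def2-SVP in the gas phase and every barrier as measured from the reactant at its lowest located minimum. For the step as a whole the calculation arrives at a reaction energy of -3.8 kcal/mol at ωB97M-V/def2-TZVP//B3LYP-D3(BJ)/def2-SVP in the gas phase, in electronic energy, between the reactant and the product, each at its lowest located minimum. At this level the step is less exothermic than the forecaster expected. The path has a single stage. How much does a continuum medium change the barrier? The barrier, counted from the reactant at its lowest located minimum, moves by 0.4 kcal/mol on the way from the gas phase into the SMD (solvation model based on density) continuum model of acetonitrile, at B3LYP-D3(BJ)/def2-SVP, in electronic energy: the two values count as about the same. The barrier, counted from the reactant at its lowest located minimum, moves by 0.7 kcal/mol on the way from the gas phase into the SMD (solvation model based on density) continuum model of toluene, at B3LYP-D3(BJ)/def2-SVP, in electronic energy: the two values count as about the same.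

The height of the saddle point itself can then be read across several methods. One set of structures, the saddle point and the minima on both sides as optimised at B3LYP-D3(BJ)/def2-SVP, gives a barrier in electronic energy above the reactant at its lowest located minimum in the gas phase of 21.1 kcal/mol at B3LYP-D3(BJ)/def2-SVP, 28.2 kcal/mol at M06-2X/6-31G(d), 24.6 kcal/mol at M06-2X/def2-TZVP, 22.7 kcal/mol at ωB97X-D/def2-TZVP and 22.6 kcal/mol at ωB97M-V/def2-TZVP. The blind forecast of 16.0 kcal/mol for the barrier in electronic energy above the reactant at its lowest located minimum at ωB97M-V/def2-TZVP//B3LYP-D3(BJ)/def2-SVP in the gas phase proved 6.6 kcal/mol too low.

The geometry of the saddle point is the next matter, beginning with the bond that breaks. The computed structures have C2-O1 measuring 1.43 Å at the reactant end of the path and C2-O1 measuring 1.94 Å at the transition state. The forecast of 1.95 Å for C2-O1 proved 0.01 Å too long, which counts as a hit.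

The bond that forms is taken from its other end, the finished product. The optimised structures show C9-S3 measuring 1.85 Å at the product end of the path and C9-S3 measuring 2.34 Å at the transition state. The forecast of 2.45 Å for C9-S3 proved 0.11 Å too long, which counts as a hit.

Lengths alone leave open how the electrons have moved, so two further quantities are worth setting down. For what follows, by bond order is meant the Wiberg bond order in the IAO basis, by charge the IAO charge, at B3LYP-D3(BJ)/def2-SVP. The atoms of the sulfur-oxygen bond come first. On sulfur the calculation has S3 with a charge of 0.28 e at the reactant end of the path and S3 with a charge of 0.64 e at the transition state. On oxygen the corresponding pair is O1 with a charge of -0.51 e at the reactant end of the path and O1 with a charge of -0.67 e at the transition state.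

How far has each bond of the ring travelled at the saddle point? The two bonds drawn as forming and breaking carry a bond order of 0.38 for C9-S3 and a bond order of 0.43 for C2-O1. Elsewhere in the ring stand a bond order of 1.45 for C8-C2, a bond order of 1.14 for O1-S3 and a bond order of 2.27 for C9-C8. Each of the two drawn bonds can also be placed on the scale between its own two ends. C9-S3 stands at 48% of its change in bond order, and C2-O1 stands at 54% of its change in bond order. The two forming and breaking bonds have made 51% of their change in bond order on average, with a synchronicity of 0.93 at the transition state. The blind forecast that the transition state would be early does not hold: this is a central transition state.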